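Read the groups off the drawing first. In `O=[C:2]=[C:7](F)F`, C2 carries the oxygen and is double-bonded to C7, and C7 carries both fluorines. In `CC(C)(Cl)[C:9]#[CH:8]`, C8 is the alkyne end with a hydrogen on it, and C9, the inner alkyne carbon, is bonded to a carbon bearing two methyl groups and a chlorine.

The step as drawn: `O=[C:2]=[C:7](F)F.CC(C)(Cl)[C:9]#[CH:8]>>CC(C)(Cl)[C:9]1=[CH:8][C:7](F)(F)[C:2]1=O`. As drawn, from left to right, this step is a [2+2] cycloaddition of a ketene with an alkyne to a cyclobutenone.

Two bonds form. C7-C8 forms, joining the carbon with the fluorines to the alkyne end, and C2-C9 forms, joining the carbon with the oxygen to the inner alkyne carbon. The product as drawn has a four-membered ring. C7-C2 drops to a single bond. C9-C8 is drawn triple on the left and double on the right. The oxygen stays on C2, the fluorines stay on C7, the hydrogen stays on C8, and the carbon with the chlorine and the two methyl groups stays on C9. In the ring, C9 has C2 and C8 as neighbours, and C7 sits between C2 and C8.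

Conventions for these notes: here the level is B3LYP-D3(BJ)/def2-SVP in the gas phase, energies are told in electronic energy and a barrier is measured from the complex of the two partners, save where something else is named. Also, the bond orders are of Wiberg's kind, in the IAO basis.

Now the path, watching C7-C8 and C2-C9. In the calculation, 1% of the way along the stretch of the path in which the bonds change, the electronic energy at B3LYP-D3(BJ)/def2-SVP in the gas phase lies 4.6 kcal/mol above the complex of the two partners; C7-C8 measures 2.88 Å (bond order 0.02), C2-C9 measures 2.42 Å (0.10).

Where does the transition state lie? The transition state lies at 19% of the stretch of the path in which the bonds change. The climb comes out as a barrier of 8.1 kcal/mol in electronic energy above the complex of the two partners at B3LYP-D3(BJ)/def2-SVP in the gas phase. Beside it stands a barrier of 10.3 kcal/mol in electronic energy above the complex of the two partners at ωB97M-V/def2-TZVP//B3LYP-D3(BJ)/def2-SVP in the gas phase.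

Which of the two new bonds has come further at that saddle point? At the transition state, C2-C9 is further along than C7-C8. And how far have the two of them come there, on average? The two forming bonds have made 22% of their change in bond order at the transition state, on average: by that measure (under 40% early, over 60% late) it is early; where it lies on the way, in per cent of the stretch, is another measure.

Back to C2-C9 and C7-C8 on the computed path. 25% of the way along the stretch of the path in which the bonds change, the electronic energy at B3LYP-D3(BJ)/def2-SVP in the gas phase lies 7.0 kcal/mol above the complex of the two partners; C7-C8 measures 2.67 Å (bond order 0.18), C2-C9 measures 1.75 Å (0.54). At 25% of that stretch the path is not yet at its end: the energy there lies 78.1 kcal/mol above the minimum at the product end of the path. Across the step the calculation gives a reaction energy that comes to -71.1 kcal/mol in electronic energy between the minima at the two ends of the path at B3LYP-D3(BJ)/def2-SVP in the gas phase.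

Do the two new bonds change together or one after the other? Along the path C2-C9 changes before C7-C8. The path has a single stage.

Where on the stretch does each new bond reach the midpoint of its change? C2-C9 has made half of its change by 24% of the stretch of the path in which the bonds change, and C7-C8 has made half of its change by 66% of that stretch.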